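`CC[S@:6]([CH2:7][CH3:8])=[N:2]S(=O)(=O)CC(=O)OC`

Start with the groups. S6 carries two ethyl groups and is double-bonded to N2, and N2 carries a sulfonyl group. That sulfonyl group leads through a methylene to a methyl ester. In the ethyl group that reacts, C7 sits on S6, C8 is the methyl end, and H8 is one of its hydrogens.

The reaction as drawn: `CC[S@:6]([CH2:7][CH3:8])=[N:2]S(=O)(=O)CC(=O)OC>>[CH2:8]=[CH2:7].CC[S:6][NH:2]S(=O)(=O)CC(=O)OC`

As drawn, from left to right, this step is a syn elimination of a sulfilimine over five centres, the nitrogen taking the beta hydrogen, giving an alkene and a sulfenamide.

Reading the drawing, H8-N2 forms, C8-H8 and C7-S6 break, and C8-C7 rises to a double bond. The other ethyl group stays on S6 in the product.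

The forecaster reasoned that the sulfonyl group on N2 would make the nitrogen a poorer internal base, which should push the barrier up. It thought that the sulfur-nitrogen double bond was weak and polarized. Turning that bond into a single one should cost little, by the same reasoning. The forecaster judged the C8-H8 bond an ordinary alkyl one. For the overall balance, the forecaster reasoned that trading a carbon-sulfur bond and a carbon-hydrogen bond for a carbon-carbon pi bond and a nitrogen-hydrogen bond should be uphill in electronic energy.

Unless something else is named, an energy here is an electronic energy at ωB97M-V/def2-TZVP on geometries from B3LYP-D3(BJ)/def2-SVP in the gas phase and a barrier is counted from the reactant at its lowest located minimum.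

The saddle point stands at a barrier of 33.1 kcal/mol at ωB97M-V/def2-TZVP//B3LYP-D3(BJ)/def2-SVP in the gas phase, in electronic energy, above the reactant at its lowest located minimum. The blind forecast of 27.0 kcal/mol for the barrier in electronic energy above the reactant at its lowest located minimum at ωB97M-V/def2-TZVP//B3LYP-D3(BJ)/def2-SVP in the gas phase proved 6.1 kcal/mol too low.

Now go through the kinds of energy for this same saddle point. Zero-point motion comes in next, giving a barrier of 29.4 kcal/mol at ωB97M-V/def2-TZVP//B3LYP-D3(BJ)/def2-SVP in the gas phase, in electronic energy with zero-point energy, above the reactant at its lowest located minimum. The enthalpy entry is a barrier of 29.1 kcal/mol at ωB97M-V/def2-TZVP//B3LYP-D3(BJ)/def2-SVP in the gas phase, in enthalpy, above the reactant at its lowest located minimum. Free energy then brings a barrier of 30.0 kcal/mol at ωB97M-V/def2-TZVP//B3LYP-D3(BJ)/def2-SVP in the gas phase, in free energy (harmonic, 1 atm), above the reactant at its lowest located minimum. Grimme's handling of the low modes gives a barrier of 29.8 kcal/mol at ωB97M-V/def2-TZVP//B3LYP-D3(BJ)/def2-SVP in the gas phase, in free energy (low modes after Grimme, 1 atm), above the reactant at its lowest located minimum.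

For a dissolved species, the standard state is the reference concentration at which its free energy is quoted. Switching the reference to molar gives a barrier of 30.0 kcal/mol at ωB97M-V/def2-TZVP//B3LYP-D3(BJ)/def2-SVP in the gas phase, in free energy (harmonic, 1 M), above the reactant at its lowest located minimum. The Grimme version on the molar reference comes to a barrier of 29.8 kcal/mol at ωB97M-V/def2-TZVP//B3LYP-D3(BJ)/def2-SVP in the gas phase, in free energy (low modes after Grimme, 1 M), above the reactant at its lowest located minimum.

Next question: where does the count start? The first minimum of the path itself gives a barrier of 33.1 kcal/mol at ωB97M-V/def2-TZVP//B3LYP-D3(BJ)/def2-SVP in the gas phase, in electronic energy, above the minimum at the reactant end of the path.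

Last, where the step leads. The smaller basis gives a reaction energy of -5.4 kcal/mol at B3LYP-D3(BJ)/def2-SVP in the gas phase, in electronic energy, between the minima at the two ends of the path. The step has a reaction energy of 2.1 kcal/mol at ωB97M-V/def2-TZVP//B3LYP-D3(BJ)/def2-SVP in the gas phase, in electronic energy, between the minima at the two ends of the path. The calculation also gives a reaction energy of 6.6 kcal/mol at ωB97M-V/def2-TZVP//B3LYP-D3(BJ)/def2-SVP in the gas phase, in electronic energy, between the separate, relaxed molecules of the two sides. The blind forecast of 9.0 kcal/mol for the reaction energy in electronic energy between the separate, relaxed molecules of the two sides at ωB97M-V/def2-TZVP//B3LYP-D3(BJ)/def2-SVP in the gas phase proved 2.4 kcal/mol too high.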